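Take the drawing first: `FC(F)(F)[C:8]([CH+:9][C:4](c1ccccc1)=[CH2:1])=[CH2:3]>>FC(F)(F)[C:8]1=[CH:9][C+:4](c2ccccc2)[CH2:1][CH2:3]1`. What can the drawing alone settle? The trifluoromethyl group sits on C8 and the phenyl group on C4. C9 stands between these two carbons, carries one hydrogen and bears the formal positive charge on the left. C1 and C3 are the two methylene ends, with a double bond from C1 to C4 and another from C3 to C8. On the right, C1-C3 forms and the formal positive charge sits on C4, the carbon with the phenyl group. C1-C4 drops to a single bond. C8-C3 drops to a single bond. C9-C8 rises to a double bond. The product carries a five-membered ring.

The step drawn here, read from left to right, is a 4 pi electrocyclic ring closure of a pentadienyl cation.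

The drawing leaves the energies open. How high is the saddle point between the two ends? Is "the barrier" one number, or does it depend on the kind of energy and on the point where the count starts? And where does the step end?

No number means anything until its terms are known: energies are given in electronic energy at ωB97M-V/def2-TZVP//B3LYP-D3(BJ)/def2-SVP in the gas phase, unless something else is named, and a barrier is counted from the reactant at its lowest located minimum. For the closure itself, the calculation finds a barrier in electronic energy above the reactant at its lowest located minimum at ωB97M-V/def2-TZVP//B3LYP-D3(BJ)/def2-SVP in the gas phase that comes to 2.0 kcal/mol.

What has to be known next is the effect of the vibrations at their zero point. With that term in place, the figure is a barrier in electronic energy with zero-point energy above the reactant at its lowest located minimum at ωB97M-V/def2-TZVP//B3LYP-D3(BJ)/def2-SVP in the gas phase that comes to 1.8 kcal/mol.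

The enthalpy of activation is the difference in enthalpy between the saddle point and the reactant. For this step the calculation has a barrier in enthalpy above the reactant at its lowest located minimum at ωB97M-V/def2-TZVP//B3LYP-D3(BJ)/def2-SVP in the gas phase that comes to 1.3 kcal/mol.

And the free energy? Next in line stands a barrier in free energy (harmonic, 1 atm) above the reactant at its lowest located minimum at ωB97M-V/def2-TZVP//B3LYP-D3(BJ)/def2-SVP in the gas phase that comes to 0.8 kcal/mol. What does another treatment of the low modes do to that figure? It brings a barrier in free energy (low modes after Grimme, 1 atm) above the reactant at its lowest located minimum at ωB97M-V/def2-TZVP//B3LYP-D3(BJ)/def2-SVP in the gas phase that comes to 1.4 kcal/mol.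

Does the standard state matter as well? The two figures to check are a barrier in free energy (harmonic, 1 M) above the reactant at its lowest located minimum at ωB97M-V/def2-TZVP//B3LYP-D3(BJ)/def2-SVP in the gas phase that comes to 0.8 kcal/mol and a barrier in free energy (low modes after Grimme, 1 M) above the reactant at its lowest located minimum at ωB97M-V/def2-TZVP//B3LYP-D3(BJ)/def2-SVP in the gas phase that comes to 1.4 kcal/mol.

From where is all of this counted? One molecule reacts here, so no two partners have to be separated. The end of the path is a starting point of its own, and from there the count comes to a barrier in electronic energy above the minimum at the reactant end of the path at ωB97M-V/def2-TZVP//B3LYP-D3(BJ)/def2-SVP in the gas phase that comes to 1.7 kcal/mol.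

Where, then, does the step lead? The step has a reaction energy of -45.4 kcal/mol in electronic energy between the minima at the two ends of the path at ωB97M-V/def2-TZVP//B3LYP-D3(BJ)/def2-SVP in the gas phase. The calculation finds a reaction energy of -44.4 kcal/mol in electronic energy between the minima at the two ends of the path at B3LYP-D3(BJ)/def2-SVP in the gas phase.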